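Question: from the structures alone, how high is the barrier of `[H]/N=[C:9]1/O[C:8]1(C)[CH:7](O)[NH2:3]>>[H]/N=[C:9](/O/[C:8](C)=[CH:7]/O)[NH2:3]`, how long are the two breaking bonds at the saddle point, and where does the transition state stand between the two sides?

The forecaster could see the two drawn structures, the list of bonds that change, the level and the medium. It could see no energy, no length and no bond order. The drawings show this much. In the reactant `[H]/N=[C:9]1/O[C:8]1(C)[CH:7](O)[NH2:3]`, C9 and C8 sit with one oxygen in a three-membered ring. C9 carries an exocyclic imine nitrogen. C8 carries a methyl group and C7, and C7 bears a hydroxyl group and the amino nitrogen N3. In the product `[H]/N=[C:9](/O/[C:8](C)=[CH:7]/O)[NH2:3]` the ring is gone. C9-C8 breaks, N3-C7 breaks and C9-N3 forms. C8-C7 rises to a double bond. The four reacting atoms C9, C8, C7 and N3 form a ring of four at the transition state.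

The forecaster reasoned that a shift through four centres should be costly, because the nitrogen would have to bond to C9 while partly attached to C7 with poor orbital overlap. It thought that several things would reduce this cost. Opening the small ring was expected to release energy as C9-C8 lengthens. The forecaster judged the imine carbon ready to accept the lone pair of the amine. The hydroxyl and methyl groups were expected to support the developing double bond, and the product was expected to profit from conjugation around C9. Weighing these against the four-centre shape, the forecaster concluded that the barrier would be of middling height for such a shift. The forecaster assumed that the need to break two single bonds at once would keep the transition state central. It expected C9-C8 to be stretched well beyond a single bond, and it expected N3-C7 to be somewhat less extended.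

Now the calculation, geometry first. The saddle point shows lengths of 1.66 Å for C9-C8 and 1.90 Å for N3-C7 and 1.55 Å for C9-N3 at the transition state. On the two bonds at nitrogen: C9-N3 at the transition state, 1.55 Å, is shorter than N3-C7, 1.90 Å. For what follows, bond orders are Wiberg bond orders in the IAO basis and charges are IAO charges, at B3LYP-D3(BJ)/def2-SVP on the data set's geometries. The calculation gives a bond order of 0.80 for C9-N3 at the transition state and a bond order of 1.11 for C8-C7. For the two breaking bonds, the bond order of C9-C8 at the transition state, 0.56, and that of N3-C7, 0.52, are about the same. On how far each bond has come: C9-C8 has made 40% of its change in bond order at the transition state, N3-C7 has made 49% of its change in bond order, and C9-N3 has made 70% of its change in bond order. Among these, C9-N3 is further along than C9-C8 at the transition state, and at the transition state, N3-C7 is less advanced than C9-N3. Over all of them, on average the three forming and breaking bonds stand at 53% of their change in bond order at the transition state. The charges at the four reacting atoms come out as 0.40 e on C9, -0.42 e on N3 and 0.20 e on C7, with 0.02 e on C8.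

The remaining question is the height. Here energies are given in electronic energy at B3LYP-D3/TZVP in the gas phase, unless something else is named, and a barrier is counted from the reactant as the data set optimised it on its own. The RGD1 data set gives the energies, at B3LYP-D3/TZVP; ours, on the set's geometries, are the bond orders and charges, at B3LYP-D3(BJ)/def2-SVP; the set assigned the saddle point to this reaction with a trained classifier, and it reports no path followed from it at a DFT level. The data set lists this step in the opposite direction: the side told here as the reactant is the one that it lists as the product, and the barrier told here is counted from the data set's own energies of the saddle point and of that side. The calculation gives a barrier of 61.7 kcal/mol in electronic energy at B3LYP-D3/TZVP in the gas phase (above the reactant as the data set optimised it on its own). Between the two sides it gives a -17.4 kcal/mol reaction energy in electronic energy at B3LYP-D3/TZVP in the gas phase (between the molecules of the two sides, each as the data set optimised it on its own). For the way back it gives a 79.1 kcal/mol reverse barrier in electronic energy at B3LYP-D3/TZVP in the gas phase (above the product as the data set optimised it on its own).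

The verdicts, item by item. On the place of the transition state: the blind forecast that the transition state would be central holds: the transition state is central. On the carbon-carbon bond of the ring: the blind forecast of 2.05 Å for C9-C8 at the transition state came out 0.39 Å too long. On the bond from nitrogen to C7: the forecast of 1.95 Å for N3-C7 came out 0.05 Å too long, which counts as a hit. On the height: the blind forecast of 38.0 kcal/mol for the barrier in electronic energy at B3LYP-D3/TZVP in the gas phase (above the reactant as the data set optimised it on its own) came out 23.7 kcal/mol too low.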